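`Fc1cccc([C:5]#[N+:1][O-:9])c1.CO[C:7]#[C:4]C`

Which quantity changes along with the barrier when the group on C5 is varied in this ring-forming addition?

Four groups are tried at that one position: 3-fluorophenyl, ethyl, 3-cyanophenyl and 2-chlorophenyl. The 3-fluorophenyl member, drawn with its labels, serves as the model for all four: `Fc1cccc([C:5]#[N+:1][O-:9])c1.CO[C:7]#[C:4]C>>CO[c:7]1[c:5](-c2cccc(F)c2)[n:1][o:9][c:4]1C`. The other three differ from it in the varied reactant alone, which is `CCC#[N+][O-]` for the ethyl member, `N#Cc1cccc(C#[N+][O-])c1` for the 3-cyanophenyl member and `[O-][N+]#Cc1ccccc1Cl` for the 2-chlorophenyl member. The second reactant is the same throughout, `CO[C:7]#[C:4]C`, with the methoxy group on C7 and the methyl group on C4.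

All members share the same new bonds. In the varied reactant C5, N1 and O9 form a chain of three atoms, with C5 at one end and O9 at the other. C5-C7 forms at the one end, O9-C4 forms at the other, and the two new bonds close C5, N1, O9, C4 and C7 into the five-membered ring of the product, `COc1c(-c2cccc(F)c2)noc1C`. At the transition state, too, the reacting atoms form a ring of five atoms in each member.

The varied group is bonded directly to C5, a reacting atom. The members fall into two groups by what stands there. Three carry a phenyl ring on C5, and one carries an ethyl chain. Among the three, the 2-chlorophenyl member has its chlorine on position two of that ring, next to the ring carbon bonded to C5, while the 3-fluorophenyl and 3-cyanophenyl members have the fluorine and the cyano group on position three.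

How high is the barrier for each group on C5, and how wide is the spread among the four? The level is ωB97M-V/def2-TZVP//B3LYP-D3(BJ)/def2-SVP in the gas phase, the energies are given in electronic energy and a barrier is counted from the separated molecules, unless something else is named. For the first pair of groups, the barrier in electronic energy above the separated molecules at ωB97M-V/def2-TZVP//B3LYP-D3(BJ)/def2-SVP in the gas phase for the 3-fluorophenyl member, 15.9 kcal/mol, and that for the ethyl member, 15.1 kcal/mol, are about the same. For the other pair, the barrier in electronic energy above the separated molecules at ωB97M-V/def2-TZVP//B3LYP-D3(BJ)/def2-SVP in the gas phase for the 3-cyanophenyl member, 15.0 kcal/mol, is lower than that for the 2-chlorophenyl member, 16.2 kcal/mol. Across the whole series the calculation finds a range of 1.2 kcal/mol between the lowest and the highest value of the barrier in electronic energy above the separated molecules at ωB97M-V/def2-TZVP//B3LYP-D3(BJ)/def2-SVP in the gas phase in the series.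

Other quantities can now be set beside these barriers, one at a time. What does the ring closure release in each case? In rising order of the reaction energy in electronic energy between the separate, relaxed molecules of the two sides at ωB97M-V/def2-TZVP//B3LYP-D3(BJ)/def2-SVP in the gas phase: the 3-cyanophenyl member, -90.8 kcal/mol; the 3-fluorophenyl member, -89.6 kcal/mol; the ethyl member, -87.8 kcal/mol, and the 2-chlorophenyl member, -87.5 kcal/mol, about the same.

How far along the path does each saddle point stand? The charges are IAO charges and the bond orders are of Wiberg's kind, in the IAO basis, at B3LYP-D3(BJ)/def2-SVP. The transition state is early in all four members. The new bonds give a second measure of that position. The two forming bonds have made 19% of their change in bond order on average at the transition state of the 3-fluorophenyl member, and the two forming bonds have made 19% of their change in bond order on average at the transition state of the ethyl member. The two forming bonds have made 19% of their change in bond order on average at the transition state of the 3-cyanophenyl member, and the two forming bonds have made 19% of their change in bond order on average at the transition state of the 2-chlorophenyl member.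

How evenly do C5-C7 and O9-C4 change in each member? The calculation gives a synchronicity of 0.87 at the transition state of the 3-fluorophenyl member and a synchronicity of 0.84 at the transition state of the ethyl member. Beside them stand a synchronicity of 0.86 at the transition state of the 3-cyanophenyl member and a synchronicity of 0.86 at the transition state of the 2-chlorophenyl member.

Next come the distances at the saddle point, beginning with the contact between the two carbons. The optimised structures show C5-C7 at 2.25 Å at the transition state of the 3-fluorophenyl member and C5-C7 at 2.25 Å at the transition state of the 3-cyanophenyl member. The two remaining groups give C5-C7 at 2.19 Å at the transition state of the ethyl member and C5-C7 at 2.22 Å at the transition state of the 2-chlorophenyl member. And the distance between O9 and C4? In rising order of the length of O9-C4 at the transition state: the 2-chlorophenyl member, 2.37 Å, and the 3-fluorophenyl member, 2.37 Å, and the 3-cyanophenyl member, 2.38 Å, about the same; the ethyl member, 2.44 Å.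

What charge does the oxygen carry at that point, with the group on C5 changing two atoms away? In rising order of the charge on O9 at the transition state: the ethyl member, -0.33 e; the 2-chlorophenyl member, -0.30 e, and the 3-fluorophenyl member, -0.30 e, and the 3-cyanophenyl member, -0.29 e, about the same.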